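`Cl[C:7]#[N+:1][O-:6].O=C1CCC[CH:2]=[C:8]1Cl`

The bonds to be made are C7-C8 and O6-C2, which form between the ends of the two reactants, and the drawn structures have no bond breaking outright. In the same step, C7-N1 drops to a double bond and C8-C2 drops to a single bond. The whole reaction, with its labels, is `Cl[C:7]#[N+:1][O-:6].O=C1CCC[CH:2]=[C:8]1Cl>>O=C1CCC[C@@H:2]2[O:6][N:1]=[C:7](Cl)[C@:8]12Cl`.

One reactant is `[O-:6][N+:1]#[C:7]Cl`, a three-atom chain in which C7 is triple-bonded to N1 and N1 is bonded to O6. C7 carries a chlorine atom as its one substituent. The formal charges of this molecule stand on its other two chain atoms: positive on N1, negative on O6.

The other reactant is `O=C1CCC[CH:2]=[C:8]1Cl`, a six-membered cyclic ketone with a ring double bond between C2 and C8. C8 stands next to the carbonyl carbon and carries a chlorine atom. C2 carries one hydrogen and is attached to a chain of three methylene groups, which leads round the ring to the carbonyl carbon.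

The product is `O=C1CCC[C@@H:2]2[O:6][N:1]=[C:7](Cl)[C@:8]12Cl`, a bicycle. Its new five-membered ring runs through C2, O6, N1, C7 and C8, and it is fused to the six-membered carbocycle at C2 and C8. As drawn, N1 and O6 bear no formal charge here. C7 keeps its chlorine atom and is joined to N1 and C8. C8 keeps its chlorine atom as well, and its other three neighbours are the carbonyl carbon, C2 and C7. The two chlorine atoms thus stand on neighbouring atoms of the new ring. C2 keeps its hydrogen and holds O6, C8 and the methylene chain. The ketone group and the three methylene groups stay as they were drawn in the reactant, and C2 and C8 are stereocentres in the product. At the transition state, the reacting atoms form a ring of five atoms.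

51 reactions that we have computed ourselves make up a card of this reaction's class: each, as drawn, a 1,3-dipolar cycloaddition of a nitrile oxide to an alkene, each with a path that joins its two ends; all of them pair a nitrile oxide with a cyclic enone, and vary in the group on the nitrile oxide's carbon and in the group on the double-bond carbon beside the carbonyl carbon of the cyclohexenone. Energies are electronic energies at ωB97M-V/def2-TZVP//B3LYP-D3(BJ)/def2-SVP in the gas phase; a barrier counts from the separated molecules. The card's median barrier is 12.2 kcal/mol, and eight of ten of its barriers lie between 8.6 kcal/mol and 14.5 kcal/mol. How far such an estimate carries, the members show: left out in turn and given the median of the others, they are missed by 2.0 kcal/mol on the mean; for 57% of them the estimate lies within two kcal/mol. The card's estimate for this reaction, made without it, comes to 12.2 kcal/mol. Computed for this reaction itself, the barrier is 7.8 kcal/mol. Against the card's middle eight tenths this barrier lies under the span's lower end. At 4.4 kcal/mol too high, the estimate's miss is larger than the card's mean error of 2.0 kcal/mol. At the saddle point, C7-C8 measures 2.12 Å to 2.28 Å in eight of ten of the card's reactions, 2.21 Å by the card's estimate and 2.28 Å in the calculation; O6-C2 measures 2.20 Å to 2.56 Å in eight of ten of the card's reactions, 2.33 Å by the card's estimate and 2.24 Å in the calculation. Judged by how far the bond changes have come, the transition state is early.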